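On the alkene `[CH2:9]=[C:2](C)S(C)(=O)=O`, C2 carries a methyl group and a methylsulfonyl group, and C9 at the other end of the double bond carries two hydrogens and nothing else. Its partner is `[CH:4]#[N+:3][CH2-:8]`. There C4 carries one hydrogen and is triple-bonded to N3, which bears a formal positive charge. N3 is joined to C8, a methylene end with a formal negative charge.

Which atoms can pair up? Each end of the three-atom chain C4, N3, C8 can reach either end of the double bond, and the fork lies there. Path 1 joins C4 to C9 and C8 to C2: `[CH:4]#[N+:3][CH2-:8].CS(=O)(=O)[C:2](C)=[CH2:9]>>CS(=O)(=O)[C@:2]1(C)[CH2:8][N:3]=[CH:4][CH2:9]1`. Path 2 joins C4 to C2 and C8 to C9: `[CH:4]#[N+:3][CH2-:8].CS(=O)(=O)[C:2](C)=[CH2:9]>>CS(=O)(=O)[C@@:2]1(C)[CH:4]=[N:3][CH2:8][CH2:9]1`. Two bonds form on each path, and C2-C9 drops to a single bond on each. Each product is a five-membered ring with one carbon-nitrogen double bond, `C[C@:2]1(S(C)(=O)=O)[CH2:9][CH:4]=[N:3][CH2:8]1` on path 1 and `C[C@:2]1(S(C)(=O)=O)[CH:4]=[N:3][CH2:8][CH2:9]1` on path 2. C2 ends up bonded to C8 and C9 on path 1, and to C4 and C9 on path 2.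

Which pairing should one expect from the structures? The forecaster reasoned that C8 was the nucleophilic end of the dipole, probably mistakenly, as in a simple nitrile ylide that end is usually the nitrile carbon, here C4. It reasoned that the sulfonyl group left C9 as the alkene carbon best set up to receive a nucleophile. On those premises, matching the ends by electronics should pair C8 with C9 and C4 with C2. The forecaster thought that the slim nitrile carbon C4 would also reach the substituted C2 with less trouble than the methylene end C8. The forecaster expected that path 2 would have the lower barrier.

What follows is electronic energy at ωB97M-V/def2-TZVP on geometries from B3LYP-D3(BJ)/def2-SVP in the gas phase wherever nothing else is named, with each barrier counted from the separated molecules. The blind forecast that path 2 would have the lower barrier does not hold: the barrier in electronic energy above the separated molecules at ωB97M-V/def2-TZVP//B3LYP-D3(BJ)/def2-SVP in the gas phase on path 1, -0.3 kcal/mol, and that on path 2, 0.7 kcal/mol, are about the same.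

How wide is the gap between the two barriers? The barrier in electronic energy above the separated molecules at ωB97M-V/def2-TZVP//B3LYP-D3(BJ)/def2-SVP in the gas phase of path 2 and that of path 1 lie 1.0 kcal/mol apart, which counts as about the same. In the calculation, path 1 and path 2 lie too close to name a winner.

What do the two rings come to against the starting molecules? The reaction energy in electronic energy between the separate, relaxed molecules of the two sides at ωB97M-V/def2-TZVP//B3LYP-D3(BJ)/def2-SVP in the gas phase on path 1, -78.4 kcal/mol, and that on path 2, -77.6 kcal/mol, are about the same.

The next questions concern the saddle points themselves, and the bond orders are of Wiberg's kind, in the IAO basis and the charges are IAO charges, at B3LYP-D3(BJ)/def2-SVP. How far along the way to the ring does each saddle point stand? The transition state is early in both paths. The two paths are about the same in the mean share of their change in bond order that the two forming bonds have made, the charge on C4 and the charge on C8, all at the transition state.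

Where, then, do the two saddle points differ? One measure sets the two forming bonds of a path against each other. The synchronicity at the transition state of path 1, 0.79, is smaller than that at the transition state of path 2, 0.91. C8-C9 and C4-C2 are about equally far along at the transition state of path 2.

The alkene carbons give a second contrast. The calculation has -0.27 e on C9 at the transition state of path 1 and -0.28 e on C2. On path 2 those two atoms hold -0.22 e on C2 at the transition state of path 2 and -0.32 e on C9.

One more comparison of the two barriers remains. The barrier in electronic energy above the separated molecules at B3LYP-D3(BJ)/def2-SVP in the gas phase on path 1, -5.1 kcal/mol, is lower than that on path 2, -3.9 kcal/mol.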